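What length does a ring bond reach at the saddle point of this step, and how high does that point lie? The step as drawn is `O=[C:6]1[CH:7]=[C:3](c2cccc(Cl)c2)[CH2:1]1>>O=[C:6]=[CH:7][C:3](c1cccc(Cl)c1)=[CH2:1]`. The step drawn here, read from left to right, is an electrocyclic ring opening of a cyclobutenone to a vinylketene.

The drawn reactant holds a ring of four carbon atoms. C6 carries the carbonyl oxygen, C7 bears a hydrogen, C3 bears the chlorophenyl group, and C1 is a methylene carbon joined to both C3 and C6. The chlorophenyl ring stands outside the four-membered ring, and its chlorine sits meta to the attachment at C3. Read from left to right, one bond breaks: C6-C1. As drawn, C6-C7 rises to a double bond, C3-C1 rises to a double bond, and C7-C3 drops to a single bond. In the product, C6 is double-bonded to both its oxygen and C7, and C1 is a terminal methylene on C3.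

How long is the breaking bond at the saddle point? The optimised structures show C6-C1 measuring 1.57 Å at the reactant end of the path and C6-C1 measuring 2.10 Å at the transition state. Bond orders are Wiberg bond orders in the IAO basis and charges are IAO charges. How far has the breaking bond moved in bond order at that point, and where do the neighbouring ring bonds stand? The calculation finds C6-C1 with a bond order of 0.44 at the transition state, and C6-C1 stands at 56% of its change in bond order. Beside it stand C6-C7 with a bond order of 1.35, C3-C1 with a bond order of 1.31 and C7-C3 with a bond order of 1.36. Where does the saddle point lie between reactant and product, and does the change come in one stage or several? This is a central transition state, and along the path the bonds change in one stage.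

Do electrons gather on one end of the breaking bond? The two atoms of that bond carry C6 with a charge of 0.38 e at the reactant end of the path and C1 with a charge of -0.31 e. Those atoms then carry C6 with a charge of 0.40 e at the transition state and C1 with a charge of -0.39 e.

How high is the climb, and where does the step end? The setting, unless another is named: electronic energy, B3LYP-D3(BJ)/def2-SVP, the gas phase; a barrier is measured from the minimum at the reactant end of the path. With the saddle point and the minima on both sides kept as optimised at B3LYP-D3(BJ)/def2-SVP, the barrier in electronic energy above the minimum at the reactant end of the path in the gas phase comes to 25.2 kcal/mol at B3LYP-D3(BJ)/def2-SVP, 26.4 kcal/mol at B3LYP/6-31G(d), 29.0 kcal/mol at ωB97X-D/6-311+G(d,p) and 30.0 kcal/mol at ωB97X-D/def2-SVP. What does a continuum medium do to that barrier? At B3LYP-D3(BJ)/def2-SVP, in electronic energy, the SMD (solvation model based on density) continuum model of toluene in place of the gas phase raises the barrier, counted from the reactant at its lowest located minimum, by 2.0 kcal/mol. For the second medium, at B3LYP-D3(BJ)/def2-SVP, in electronic energy, the SMD (solvation model based on density) continuum model of acetonitrile in place of the gas phase raises the barrier, counted from the reactant at its lowest located minimum, by 2.8 kcal/mol. The step ends with a reaction energy of 1.2 kcal/mol at B3LYP-D3(BJ)/def2-SVP in the gas phase, in electronic energy, between the minima at the two ends of the path.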